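One bond has to form and one has to break in `c1cc[c:7]([O:6][C:5](C2CCC2)=[S:1])cc1>>c1cc[c:7]([S:1][C:5](C2CCC2)=[O:6])cc1`: C7-S1 forms and C7-O6 breaks. As drawn, from left to right, this step is a 1,3 shift of an aryl group from oxygen to sulfur in O-aryl thiono compounds. C7 is a carbon of the phenyl ring, O6 and S1 both sit on C5, and C5 also carries the cyclobutyl group. Two further changes are drawn: O6-C5 rises to a double bond and C5-S1 drops to a single bond.

What has to be known before anything can be said of the cost? How long are the two bonds at C7 at the transition state? The optimised structure has 2.29 Å for C7-S1 and 1.88 Å for C7-O6 at the transition state. Is that structure a genuine saddle point? It has a single imaginary frequency of 567i cm-1. Which of the two bonds does that motion stretch? Here, C7-S1 makes up 28% of the stretching of the two forming and breaking bonds in the imaginary mode, and C7-O6 makes up 72% of the stretching of the two forming and breaking bonds in the imaginary mode.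

A length says only indirectly how much bond remains, and a bond order is the measure to ask for. The bond orders are of Wiberg's kind, in the IAO basis and the charges are IAO charges, at B3LYP-D3(BJ)/def2-SVP. The calculation finds a bond order of 0.53 for C7-S1 at the transition state and a bond order of 0.43 for C7-O6. How far has each bond come from its starting value? C7-S1 has covered 52% of the way to its product bond order, and C7-O6 has covered 55% of the way to its product bond order. Which is further on? C7-O6 and C7-S1 are about equally far along at the transition state. Where between reactant and product does the point lie? This is a central transition state, and along the path the bonds change in one stage.

How does charge sit on the two atoms that trade C7? The calculation places -0.28 e on O6 at the reactant end of the path and -0.35 e on O6 at the transition state. For the sulfur it places -0.16 e on S1 at the reactant end of the path and -0.07 e on S1 at the transition state.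

Only now the cost: how high is the climb? The setting, unless another is named: electronic energy, ωB97M-V/def2-TZVP//B3LYP-D3(BJ)/def2-SVP, the gas phase, with a barrier measured from the reactant at its lowest located minimum. Crossing the saddle point costs a barrier of 44.6 kcal/mol in electronic energy above the reactant at its lowest located minimum at ωB97M-V/def2-TZVP//B3LYP-D3(BJ)/def2-SVP in the gas phase. Where does the step end? It ends with a reaction energy that comes to -10.5 kcal/mol in electronic energy between the reactant and the product, each at its lowest located minimum at ωB97M-V/def2-TZVP//B3LYP-D3(BJ)/def2-SVP in the gas phase.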